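Bonds to make and break, read off `CC(=O)[C:2]#[N+:9][O-:8].C/[CH:3]=[CH:7]/C#N>>CC(=O)[C:2]1=[N:9][O:8][C@@H:3](C)[C@@H:7]1C#N`: C2-C7 and O8-C3 are new on the product side, and no atom leaves its partner. As drawn, from left to right, this step is a 1,3-dipolar cycloaddition of a nitrile oxide to an alkene.

On the left stands the nitrile oxide `CC(=O)[C:2]#[N+:9][O-:8]`. C2 carries an acetyl group and is triple-bonded to N9, which has the formal positive charge, while O8 at the end of the chain has the formal negative charge. Its partner is the alkene `C/[CH:3]=[CH:7]/C#N`. C3 carries a methyl group and one hydrogen, C7 carries a cyano group and one hydrogen, and the methyl and cyano groups are drawn trans across the double bond. On the right is a single molecule, `CC(=O)[C:2]1=[N:9][O:8][C@@H:3](C)[C@@H:7]1C#N`, with a five-membered ring made of C2, N9, O8, C3 and C7. C7-C3 drops to a single bond. C2-N9 is a double bond in the ring, and N9 and O8 have no formal charges left. C2 keeps its acetyl group and now has C7 as a ring neighbour. C3 is bonded to O8, its methyl group, its hydrogen and C7. C7 is bonded to C2, its cyano group, its hydrogen and C3. Both C3 and C7 are drawn as stereocentres.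

Each reaction energy is taken between the separate, relaxed molecules of the two sides; only the level of the energy changes: the geometries are those of B3LYP-D3(BJ)/def2-SVP; the comparison is of electronic energies in the gas phase.

For this step the calculation gives a reaction energy of -41.4 kcal/mol at B3LYP-D3(BJ)/def2-SVP and of -37.1 kcal/mol at B3LYP-D3(BJ)/def2-TZVP; the shift is +4.3 kcal/mol.

Within the class, over 1,539 counted steps, the shift has a median of +4.4 kcal/mol, eight of ten from +3.3 kcal/mol to +5.6 kcal/mol; this step is among those counted and lies inside that span.

With a further step of this class in hand, the estimate of the reaction energy at B3LYP-D3(BJ)/def2-TZVP is the value at B3LYP-D3(BJ)/def2-SVP plus 4.4 kcal/mol, allowing 1.2 kcal/mol, that span's farthest reach from its median; the margin tells how well the one level can stand in for the other in this class, not how accurate either is.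

On this step: -41.4 kcal/mol plus 4.4 kcal/mol gives -37.0 kcal/mol; at B3LYP-D3(BJ)/def2-TZVP the calculation gives -37.1 kcal/mol, 0.1 kcal/mol away, inside the margin. For steps of this kind the more reliable ωB97M-V/def2-TZVP puts the reaction energy about 12 kcal/mol lower than B3LYP-D3(BJ)/def2-TZVP does, which would make it about -49 kcal/mol for this step.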